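`C[C:1](C)=[CH:5]/[C:7](O)=[N:3]\O`

The only bond that has to be made is C1-N3; nothing is broken outright. In `C[C:1](C)=[CH:5]/[C:7](O)=[N:3]\O` the carbon C1 carries two methyl groups and is doubly bonded to C5. C5 is joined by a single bond to C7, and C7 bears a hydroxyl group and is doubly bonded to N3, which carries a hydroxyl group of its own. The four labelled atoms thus make a chain of two double bonds with a single bond between them, and C1 and N3 are its two ends. When the new bond C1-N3 forms, the chain closes on itself. C1-C5 drops to a single bond, C7-C5 rises to a double bond, and C7-N3 drops to a single bond. The product `C[C:1]1(C)[N:3](O)[C:7](O)=[CH:5]1` is a four-membered ring holding one nitrogen and one double bond, with both hydroxyl groups and both methyl groups still in place. At the saddle point the reacting atoms form a ring of four atoms.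

The saddle point and the minima on both sides of it were optimised at B3LYP-D3(BJ)/def2-SVP in the gas phase. How high is the climb from the open chain to this saddle point? Where does the closed ring lie in energy against the open chain? How far do both numbers differ when other levels are applied as single points to the same set of geometries? For what follows, energies are given in electronic energy at B3LYP-D3(BJ)/def2-SVP in the gas phase, unless something else is named, and a barrier is counted from the minimum at the reactant end of the path. At the geometry's own level the calculation finds a 61.4 kcal/mol barrier in electronic energy above the minimum at the reactant end of the path at B3LYP-D3(BJ)/def2-SVP in the gas phase. The ring closure itself comes with a 23.9 kcal/mol reaction energy in electronic energy between the minima at the two ends of the path at B3LYP-D3(BJ)/def2-SVP in the gas phase.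

Next in line, by its name, is the level that keeps the basis set. It yields a 62.4 kcal/mol barrier in electronic energy above the minimum at the reactant end of the path at B3LYP/def2-SVP//B3LYP-D3(BJ)/def2-SVP in the gas phase, along with a 24.2 kcal/mol reaction energy in electronic energy between the minima at the two ends of the path at B3LYP/def2-SVP//B3LYP-D3(BJ)/def2-SVP in the gas phase. As for the shift, set against B3LYP-D3(BJ)/def2-SVP, B3LYP/def2-SVP//B3LYP-D3(BJ)/def2-SVP moves the barrier, counted from the minimum at the reactant end of the path, by 1.0 kcal/mol, which counts as about the same, both in electronic energy in the gas phase.

The remaining level differs in its name throughout. Here the step has a 64.2 kcal/mol barrier in electronic energy above the minimum at the reactant end of the path at ωB97M-V/def2-TZVP//B3LYP-D3(BJ)/def2-SVP in the gas phase, and the two ends of the path are separated by a 21.3 kcal/mol reaction energy in electronic energy between the minima at the two ends of the path at ωB97M-V/def2-TZVP//B3LYP-D3(BJ)/def2-SVP in the gas phase. Set against B3LYP-D3(BJ)/def2-SVP, ωB97M-V/def2-TZVP//B3LYP-D3(BJ)/def2-SVP raises the barrier, counted from the minimum at the reactant end of the path, by 2.7 kcal/mol, both in electronic energy in the gas phase.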